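`N#Cc1ccc([NH2+:2]/[C:8](=C\F)[O-:6])cc1.[OH2:3]`

N2 carries H2, a second hydrogen, a positive formal charge and a benzene ring with a cyano group in the para position; its remaining bond goes to C8. C8 bears O6, which has a negative formal charge, and is double-bonded to a carbon with one fluorine atom. The second reactant is a water molecule, in which O3 holds H3. As drawn, the reaction is `N#Cc1ccc([NH2+:2]/[C:8](=C\F)[O-:6])cc1.[OH2:3]>>N#Cc1ccc([NH:2]/[C:8](=C\F)[OH:6])cc1.[OH2:3]`. As drawn, from left to right, this step is a proton transfer step of an addition of a nitrogen nucleophile to a heterocumulene (the proton moves in the zwitterion over one relay molecule). Two bonds form, H2-O3 and O6-H3, and two break, H2-N2 and O3-H3. H2 thus ends on O3 and H3 ends on O6, while O3 keeps its other hydrogen, so the species on the right beside the new structure is again a water molecule. The formal charges on N2 and O6 are absent on the product side. The ring, the cyano group and the fluorine-bearing double bond stand alike on both sides.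

Two conventions come in here. Energies are given in electronic energy at B3LYP-D3(BJ)/ma-def2-SVP (with p functions on hydrogen) in a conductor-like polarizable continuum model of water, unless something else is named, and a barrier is counted from the complex of the two partners; the geometries were optimised in that medium too. Likewise, by bond order is meant the Wiberg bond order in the IAO basis.

Where on the path does the transition state lie? The transition state comes at 40% of the stretch of the path in which the bonds change. Judged by how far the bond changes have come, the transition state is early. How do the two bonds at H2 stand against each other at that point? At the transition state, H2-O3 and H2-N2 are about equally far along. And the two bonds at H3? O6-H3 and O3-H3 are about equally far along at the transition state. H2, H3, N2, O3 and O6 are the atoms to look at in the saddle point itself. At 40% of the stretch of the path in which the bonds change the electronic energy at B3LYP-D3(BJ)/ma-def2-SVP (with p functions on hydrogen) in a conductor-like polarizable continuum model of water is 6.4 kcal/mol above the complex of the two partners, with H2-O3 at 1.22 Å (bond order 0.44), O6-H3 at 1.37 Å (0.31), H2-N2 at 1.30 Å (0.44), O3-H3 at 1.10 Å (0.56). For the height of this point, the calculation gives a 6.4 kcal/mol barrier in electronic energy above the complex of the two partners at B3LYP-D3(BJ)/ma-def2-SVP (with p functions on hydrogen) in a conductor-like polarizable continuum model of water, and beside it stands a 7.6 kcal/mol barrier in electronic energy above the complex of the two partners at ωB97M-V/def2-TZVP//B3LYP-D3(BJ)/ma-def2-SVP (with p functions on hydrogen) in a conductor-like polarizable continuum model of water.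

Do the bonds at H3 change together or one after the other? Along the path O6-H3 and O3-H3 change together. At which point of the stretch is each of them at the middle of its own change? O6-H3 reaches half of its change at 48% of the stretch of the path in which the bonds change, and O3-H3 reaches half of its change at 48% of that stretch. Along the path the bonds change in one stage.

Beyond the saddle point, the bonds to look at are H2-N2 and O3-H3. At 95% of the stretch of the path in which the bonds change the electronic energy at B3LYP-D3(BJ)/ma-def2-SVP (with p functions on hydrogen) in a conductor-like polarizable continuum model of water is 10.2 kcal/mol below the complex of the two partners, with H2-O3 at 0.98 Å (bond order 0.78), O6-H3 at 1.00 Å (0.71), H2-N2 at 1.89 Å (0.09), O3-H3 at 1.66 Å (0.15). At 95% of that stretch the path is not yet at its end: the energy there lies 5.1 kcal/mol above the minimum at the product end of the path. The step has a -15.3 kcal/mol reaction energy in electronic energy between the minima at the two ends of the path at B3LYP-D3(BJ)/ma-def2-SVP (with p functions on hydrogen) in a conductor-like polarizable continuum model of water.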